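I start with the drawing: `c1(nc(SC[CH:5]=[CH2:7])ns1)NC(Nc1ccc(cc1)Cl)=O.[C:6](C1CCCCC1)#[N+:4][O-:1]>>c1c(ccc(c1)Cl)NC(=O)Nc1snc(n1)SC[C@@H:5]1[O:1][N:4]=[C:6]([CH2:7]1)C1CCCCC1`. C5 is the inner alkene carbon. It carries a methylene group, and that methylene is bonded to sulfur. Behind the sulfur comes a five-membered ring with a urea on it, and the urea carries a chlorophenyl group. C7 is the terminal alkene carbon, a bare methylene end. On the other partner, C6 carries the cyclohexyl ring. N4 sits next to C6 and bears the formal positive charge. O1 is the terminal atom and bears the formal negative charge.

Now the bonds. C7-C6 forms. C5-O1 forms. C7-C5 turns into a single bond, and C6-N4 turns from a triple into a double bond. The product has a new five-membered ring. I commit to that reading.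

The reaction is a cycloaddition of a nitrile oxide to a terminal alkene.

Next I turn to what one would expect from these structures. The forecaster judged the alkene essentially unactivated. It reasoned that the sulfur-bearing methylene should neither lower the barrier much nor distort the geometry greatly. The forecaster expected the cost to lie in bending the nitrile oxide unit and in beginning to break the alkene pi bond. The cyclohexyl group should add some cost as it bends away from linearity. The forecaster pictured the nitrile oxide oxygen drawn to the urea hydrogens or the rings in the reactants. It reasoned that some of this gain would be lost in the reactive arrangement. That loss should add to the barrier. The forecaster expected C7-C6 to be the tighter contact at the transition state, because C7 should be accessible and C6 should be the better bonding partner. It expected C5-O1 to be the looser contact, because of the substituent on C5 and because the oxygen terminus should bond later. Behind both geometries and energies stands a neural network potential named OrbMol v2. The potential stands in for ωB97M-V with def2-TZVPD. A small network taught on like steps at the potential's target DFT level corrected both geometries and energies.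

So I go to the transition state. The optimised structure has 2.16 Å for C7-C6 and 2.27 Å for C5-O1 in the transition structure. The forecast of 2.24 Å for C7-C6 came out 0.08 Å too long. The guess of 2.40 Å for C5-O1 turned out 0.13 Å too long.

Lengths alone leave me wanting the bonding itself. GFN2-xTB supplied charges and Wiberg bond orders. I read a bond order of 0.27 for C7-C6 in the transition structure and a bond order of 0.20 for C5-O1. The bonds inside the two partners come next, and I find a bond order of 1.68 for C7-C5, a bond order of 2.12 for C6-N4 and a bond order of 1.35 for N4-O1.

I compare the new ring in the product, which has C7-C6 measuring 1.51 Å at the product end and C5-O1 at 1.44 Å at the path's product end.

Now the height. Gas-phase electronic energy is meant, counted from the two partners' complex. The computation gives a 16.8 kcal/mol barrier. The blind forecast of 15.0 kcal/mol for the barrier came out 1.8 kcal/mol too low. The start is one located arrangement of the partners, in one conformer, which need not be the lowest.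

One question remains: where does the step finish? The computed answer is a -44.3 kcal/mol reaction energy from start to end of the path.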